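The one bond that has to be made in `O=Cc1ccc[n:6][c:7]1[N:2]=[N+:4]=[N-:5]>>O=Cc1ccc[n:6]2[n:5][n:4][n:2][c:7]12` is N6-N5, and no bond has to be broken. As drawn, from left to right, this step is an azide-tetrazole ring closure. In what comes, charges are IAO charges and bond orders are Wiberg bond orders in the IAO basis. Further bonds are present on both sides of the reaction and change only in bond order: in the Kekulé form C7-N2 becomes double and N2-N4 and C7-N6 become single, while N4-N5 stays double and changes only in its computed order.

The reactant, `[N-:5]=[N+:4]=[N:2][c:7]1[n:6]cccc1C=O`, is built on a six-membered ring that holds one nitrogen, N6. The ring carbon C7 is bonded to N6 and bears the azide group, a chain of three nitrogens that runs N2, N4, N5, with the formal positive charge on N4 and the formal negative charge on N5. The other neighbour of C7 in the ring carries the aldehyde group. N6 and N5 are not bonded in this structure: between them stand C7, N2 and N4. In the product, `O=Cc1ccc[n:6]2[n:5][n:4][n:2][c:7]12`, a five-membered ring is fused to the six-membered ring. The new ring runs through N6, N5, N4, N2 and C7, and the two rings share N6 and C7. Both formal charges are absent from the drawn product. The aldehyde group is the same on both sides of the reaction, and none of its bonds stands among those that change.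

What is open can be put as questions. How high is the barrier to joining N6 to N5? Where along the stretch of bond change does the transition state lie, and how far has N6-N5 come there? And where does the product end stand against the reactant end?

Throughout, energies are given in electronic energy at B3LYP-D3(BJ)/def2-SVP in the gas phase, unless something else is named, and a barrier is counted from the minimum at the reactant end of the path. The atoms to watch along the path are N6 and N5, the pair that has to become bonded. At 2% of the stretch of the path in which the bonds change the electronic energy at B3LYP-D3(BJ)/def2-SVP in the gas phase is 13.9 kcal/mol above the minimum at the reactant end of the path, with N6-N5 at 2.45 Å (bond order 0.09).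

The next thing to locate is the saddle point of the energy profile. The transition state comes at 48% of the stretch of the path in which the bonds change, and judged by how far the bond changes have come, the transition state is early. The climb to it comes out as a 20.4 kcal/mol barrier in electronic energy above the minimum at the reactant end of the path at B3LYP-D3(BJ)/def2-SVP in the gas phase, set beside a 19.9 kcal/mol barrier in electronic energy above the minimum at the reactant end of the path at ωB97M-V/def2-TZVP//B3LYP-D3(BJ)/def2-SVP in the gas phase. As for the shape of the profile, the path has a single stage.

At the saddle point the pair N6 and N5 is inspected again. At 48% of the stretch of the path in which the bonds change the electronic energy at B3LYP-D3(BJ)/def2-SVP in the gas phase is 20.4 kcal/mol above the minimum at the reactant end of the path, with N6-N5 at 1.98 Å (bond order 0.45). Where along the stretch does this new bond reach the midpoint of its change? N6-N5 reaches half of its change at 60% of the stretch of the path in which the bonds change.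

What remains to inspect is N6-N5 on the far side of the saddle point. At 96% of the stretch of the path in which the bonds change the electronic energy at B3LYP-D3(BJ)/def2-SVP in the gas phase is 6.4 kcal/mol above the minimum at the reactant end of the path, with N6-N5 at 1.45 Å (bond order 1.08). The point at 96% of that stretch is not the path's end: its energy stands 4.3 kcal/mol above the minimum at the product end of the path. The calculation gives a 2.1 kcal/mol reaction energy in electronic energy between the minima at the two ends of the path at B3LYP-D3(BJ)/def2-SVP in the gas phase. This step's reaction energy is better taken from ωB97M-V/def2-TZVP, which on the same geometries gives -3.6 kcal/mol. In electronic energy the step is therefore downhill, not uphill.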